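The forecaster saw the structures, the bonds that change, the level and the medium, and it saw no number of the calculation. The step as drawn: `c1(ccc(CNC(=O)c2c3c([nH]cnc3sc2)=O)cc1)C[N:5]1CC(C1)N.C([CH2:7][Br:1])=C>>C=C[CH2:7][N@+:5]1(Cc2ccc(CNC(=O)c3csc4nc[nH]c(=O)c34)cc2)C[C@@H](N)C1.[Br-:1]`. What happens here is a substitution of halide by a tertiary amine.

Reading it as someone who would set this up, I start with the substrate. It carries a four-membered ring holding one nitrogen. That nitrogen is N5, and it also bears the benzyl carbon. The allyl bromide brings C7, the methylene carbon between the vinyl group and Br1. N5-C7 forms and C7-Br1 breaks. The left side is neutral, and the right side holds a positively charged nitrogen and a bromide anion.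

The forecaster reasoned that this charge separation should cost energy with nothing around the molecules to carry it. The forecaster thought the nitrogen a good nucleophile, with its small ring leaving the lone pair exposed. The forecaster reasoned that the vinyl group next to C7 should ease the change at that carbon. Bromide was expected to be a good leaving group. The forecaster thought the benzyl substituent might help hold the positive charge. The forecaster argued that the amide hydrogen or the amino group could reach the departing bromide, and that this gain should be only partial. The forecaster concluded that these features should give a barrier below that of a simple methyl halide with ammonia. The forecaster reasoned that the costly charge separation should stretch the carbon-bromine bond clearly. The forecaster expected the forming nitrogen-carbon bond to stay clearly longer at the saddle point than in the product.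

Now for what came out. The origin of geometries and energies is a neural network potential named OrbMol v2. Throughout, counting starts at the complex of both partners, with gas-phase electronic energy, save where noted.

First the height of the step. The computation finds a barrier that comes to 21.6 kcal/mol. The blind forecast of 14.0 kcal/mol for the barrier lay 7.6 kcal/mol too low. The path was traced from a single initial conformer.

Next the geometry at the top. GFN2-xTB provided charges and Wiberg bond orders. The two changing bonds carry a bond order of 0.46 for C7-Br1 at the saddle point and a bond order of 0.30 for N5-C7. The three reacting atoms make an angle N5-C7-Br1 of 161° at the saddle point.

Then the bond to bromine. The optimised structures have C7-Br1 at 1.97 Å at the reactant end and C7-Br1 at 2.57 Å at the saddle point. The guess of 2.50 Å for C7-Br1 lay 0.07 Å too short.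

Last comes the bond to nitrogen. Here the calculation gives an N5-C7 distance of 1.51 Å at the path's end and N5-C7 at 2.10 Å at the transition state. The forecast of 2.10 Å for N5-C7 turned out right to the printed digit. The potential was fitted to ωB97M-V in def2-TZVPD.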